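In `COc1ccc([C:6]2=[C:7](C#N)[C@H:3]3O[C@@H:2]2[CH:4]=[CH:5]3)cc1>>COc1ccc([C:6]#[C:7]C#N)cc1.o1[cH:3][cH:5][cH:4][cH:2]1`, two bonds have to be broken, C3-C7 and C2-C6, and no new bond has to be made between atoms that start apart. The reactant is a bicycle: a six-membered carbocycle, with C2, C6, C7, C3, C5 and C4 in that order around it, spanned by an oxygen bridge from C2 to C3. C2 and C3 are the bridgeheads. Each bears one hydrogen and is bonded to the oxygen, to one carbon of the C6-C7 double bond and to one carbon of the C5-C4 double bond. The two carbon-carbon double bonds differ in their substituents: C4 and C5 carry hydrogen, whereas C6 carries a para-methoxyphenyl group and C7 a cyano group. Cutting C3-C7 and C2-C6 releases the C6-C7 unit as a separate molecule, with the aryl and cyano groups still attached. What remains is the five-membered ring of the oxygen, C2, C4, C5 and C3, one of the two five-membered rings through the bridge in the reactant. Both carbon-oxygen bonds of the bridge stay in place, and this ring is the furan of the product side. The furan thus takes the oxygen, C2, C3, C4 and C5, and the alkyne takes C6, C7, the aryl group and the cyano group. No hydrogen changes place: C2, C3, C4 and C5 each carry one hydrogen on both sides of the arrow. Read in the other direction, the equation is an addition of furan across the alkyne, joining C2 to C6 and C3 to C7. Each number in a solvent rests on single points at the gas-phase geometries, in electronic energy at B3LYP-D3(BJ)/def2-SVP, and is set against the gas phase; the barrier is counted from the minimum at the reactant end of the path; up to 0.5 kcal/mol counts as about the same. For this step the calculation finds a barrier of 33.5 kcal/mol in the gas phase. In the conductor-like model acetonitrile lowers the barrier by 0.7 kcal/mol and toluene lowers it by 0.3 kcal/mol: the second counts as about the same as in the gas phase. In SMD acetonitrile lowers the barrier by 0.2 kcal/mol and toluene raises it by 0.2 kcal/mol: both count as about the same as in the gas phase. For each solvent the two continuum models, the conductor-like one and SMD, give barriers within 0.5 kcal/mol of each other. The charges are IAO charges. The labelled atoms are C2, C3, C4, C5, C6 and C7, the carbons of the carbocycle as drawn: C3-C7 and C2-C6 break, C3-C5 and C4-C2 rise to double bonds, C5-C4 drops to a single bond, and C6-C7 rises to a triple bond. The labelled atoms bear about as much charge, whatever its sign, at the transition state as at the reactant end of the path. Take 100 steps computed alike whose labelled atoms bear about as much charge, signs aside, at the transition state: acetonitrile in the conductor-like model lowers the barrier in 46 of them, leaves it about the same in 36 and raises it in 18; this step is among the 46 with the lower barrier; in SMD acetonitrile leaves this step's barrier about the same.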